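Look at the step as drawn: `CC/[N:9]=[C:6](\COC)[N:7](C)[C:1](C)=O>>CC[N:9](/[C:6](COC)=[N:7]/C)[C:1](C)=O`. Which bonds have to be made and broken? C1-N9 forms and C1-N7 breaks, so the carbonyl carbon C1, with its methyl group, changes nitrogens. What else changes? N7-C6 rises to a double bond, and C6-N9 drops to a single bond. Now check the bystanders: N7 bears a methyl group, N9 an ethyl group and C6 a methoxymethyl group, and you find each of them in its place on both sides. The step drawn here, read from left to right, is a 1,3-shift of an acyl group between the two nitrogens of an amidine.

Where do the structures behind the energies come from? The saddle point and the minima on both sides were optimised at B3LYP-D3(BJ)/def2-SVP, and every other level you meet here is a single point on those structures. That leaves you two questions. How high is the barrier at the level of the optimisation? And how far does the number differ from level to level?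

Now for the energies, with one convention to keep in mind: what follows is electronic energy at B3LYP-D3(BJ)/def2-SVP in the gas phase wherever nothing else is named, with each barrier counted from the reactant at its lowest located minimum. Carrying C1 across from N7 to N9 costs a barrier in electronic energy above the reactant at its lowest located minimum at B3LYP-D3(BJ)/def2-SVP in the gas phase that comes to 30.8 kcal/mol. For the two sides of the step, the calculation has a -0.6 kcal/mol reaction energy in electronic energy between the separate, relaxed molecules of the two sides at B3LYP-D3(BJ)/def2-SVP in the gas phase.

Which level do you take next? Start with the one that changes the basis set alone. The acyl shift here has a barrier in electronic energy above the reactant at its lowest located minimum at B3LYP-D3(BJ)/def2-TZVP//B3LYP-D3(BJ)/def2-SVP in the gas phase that comes to 31.1 kcal/mol. Beside it stands a -0.5 kcal/mol reaction energy in electronic energy between the separate, relaxed molecules of the two sides at B3LYP-D3(BJ)/def2-TZVP//B3LYP-D3(BJ)/def2-SVP in the gas phase. In electronic energy in the gas phase, the change from B3LYP-D3(BJ)/def2-SVP to B3LYP-D3(BJ)/def2-TZVP//B3LYP-D3(BJ)/def2-SVP moves the barrier, counted from the reactant at its lowest located minimum, by 0.3 kcal/mol, which counts as about the same.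

And with another functional? Go back to the basis set of the optimisation. This time the step shows a barrier in electronic energy above the reactant at its lowest located minimum at B3LYP/def2-SVP//B3LYP-D3(BJ)/def2-SVP in the gas phase that comes to 30.1 kcal/mol. The two sides are then separated by a -1.4 kcal/mol reaction energy in electronic energy between the separate, relaxed molecules of the two sides at B3LYP/def2-SVP//B3LYP-D3(BJ)/def2-SVP in the gas phase. In electronic energy in the gas phase, the change from B3LYP-D3(BJ)/def2-SVP to B3LYP/def2-SVP//B3LYP-D3(BJ)/def2-SVP moves the barrier, counted from the reactant at its lowest located minimum, by 0.7 kcal/mol, which counts as about the same.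

One level remains, with the functional of the previous level and another basis set. For the acyl shift you now read a barrier in electronic energy above the reactant at its lowest located minimum at B3LYP/6-31G(d)//B3LYP-D3(BJ)/def2-SVP in the gas phase that comes to 30.8 kcal/mol. Its companion is a -1.4 kcal/mol reaction energy in electronic energy between the separate, relaxed molecules of the two sides at B3LYP/6-31G(d)//B3LYP-D3(BJ)/def2-SVP in the gas phase. In electronic energy in the gas phase, the change from B3LYP-D3(BJ)/def2-SVP to B3LYP/6-31G(d)//B3LYP-D3(BJ)/def2-SVP moves the barrier, counted from the reactant at its lowest located minimum, by 0.0 kcal/mol, which counts as about the same.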